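As drawn, `COC(=O)[c:10]1[n:4][cH:9][cH:1][n:3][n:11]1.C[C:6](C=O)=[CH2:7]>>COC(=O)[C@:10]12[N:4]=[CH:9][C@H:1]([N:3]=[N:11]1)[CH2:7][C@:6]2(C)C=O` has a methyl ester group and the neighbours N4 and N11 at C10 of the six-membered ring, a hydrogen and the neighbours C9 and N3 at C1, and a methyl group and a formyl group at C6 of the carbon-carbon double bond, whose other carbon, C7, is a methylene end. The step drawn here, read from left to right, is a Diels-Alder reaction of an azine with an alkene. The azine is a triazine carrying the ester: its ring runs from C10 through N4, C9, C1, N3 and N11 back to C10, with N3 and N11 adjacent and a further hydrogen on C9. The alkene is methacrolein, an aldehyde in which C6 is bonded directly to the formyl carbon. The right-hand side is one molecule, the adduct of these two partners. Two bonds form: C10-C6 joins the ester-bearing ring carbon to the alkene carbon with the methyl and formyl groups, and C1-C7 joins the other ring carbon to the methylene end. No bond is lost. C6-C7 drops to a single bond. N11-N3 and N4-C9 rise to double bonds, while C10-N11, C10-N4, N3-C1 and C9-C1 drop to single bonds. The adduct is bicyclic: C10 and C1 are its bridgeheads, linked by three two-atom bridges, namely N4 and C9, N11 and N3, and C6 and C7. C10, C1 and C6 are drawn as stereocentres. Electronic energies in the gas phase are used throughout; both levels are run on one set of geometries, from B3LYP-D3(BJ)/def2-SVP; by reaction energy is meant the difference between the separate, relaxed molecules of the two sides. At B3LYP-D3(BJ)/def2-SVP this step's reaction energy is -11.9 kcal/mol; at ωB97M-V/def2-TZVP it is -16.6 kcal/mol; the shift is -4.7 kcal/mol. Among the 586 steps counted for this class, the median shift is -3.8 kcal/mol and eight of ten fall between -5.1 kcal/mol and -2.7 kcal/mol; this step is among those counted and lies inside that span. With a further step of this class in hand, the class's rule gives its reaction energy at ωB97M-V/def2-TZVP as the one at B3LYP-D3(BJ)/def2-SVP less 3.8 kcal/mol; the margin is 1.3 kcal/mol (how far the span above reaches from its median); such a margin covers the move from one level to the other and says nothing of the error left at the second. Applied to this step, the rule turns -11.9 kcal/mol into -15.7 kcal/mol (less 3.8 kcal/mol); the calculation at ωB97M-V/def2-TZVP has -16.6 kcal/mol, 0.9 kcal/mol away, inside the margin.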